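The forecaster reasoned from the drawing `C1[N:4](C[C@H](NC(C)=O)C1)CCN([C@@H]1CC[C@]2([C@H](C2)C1)c1cccc(C#N)c1)C(=O)Nc1cc(c(F)cc1)Cl.[CH3:7][Br:2]>>CC(=O)N[C@@H]1CC[N@@+:4](CCN(C(=O)Nc2ccc(F)c(Cl)c2)[C@@H]2CC[C@]3(c4cccc(C#N)c4)C[C@@H]3C2)([CH3:7])C1.[Br-:2]` that two neutral partners would become a cation and an anion. As drawn, the step is an SN2 attack on an alkyl halide by a tertiary amine.

What has to be known to judge the height of this step? The first thing to ask about is the nitrogen that attacks. The forecaster judged that N4 would be a good nucleophile with its substituents tied back in a ring. It expected the methyl carbon to add almost no hindrance. It thought the side chain on N4 could turn away from the line of attack. It expected the acetamide on the ring to weaken the nitrogen's donor power only slightly.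

What might ease the step further? The forecaster reasoned that the urea hydrogen and the amide hydrogen could both reach the departing bromine. It argued that the large substrate should also ease the growing charge. It assumed that these hydrogens might hold the bromine before reaction as well, which would recover only part of the gain. It concluded that the barrier should fall below that of a simple amine. It expected lost soft motions to add slightly to the free energy.

And the distances at the saddle point? The forecaster expected the carbon-bromine bond to be clearly stretched beyond its normal length. It expected the new nitrogen-carbon bond to stay clearly longer than its final length.

Each of these claims needs a number, and each number needs a stated origin. OrbMol v2 (a neural network potential) produced energies and coordinates. The scale is gas-phase free energy (1 atm, 298 K, low modes treated after Grimme), from the two partners' complex, where nothing else is named.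

How high is the step, then? The calculation gives a 27.4 kcal/mol barrier. The blind guess of 16.0 kcal/mol for the barrier came out 11.4 kcal/mol too low. The path was traced from one initial conformer.

How much bonding do the two reacting contacts carry at the saddle point? GFN2-xTB provided both the charges and the Wiberg bond orders. The optimised geometry carries an N4-C7 bond order of 0.37 at the transition state and a C7-Br2 bond order of 0.58.

Bond orders are one measure, and distances are another, so each bond has to be checked on its own. N4-C7 is the bond that forms. The optimised structures have N4-C7 of length 1.49 Å at the path's product end and N4-C7 at 1.96 Å at the saddle point. The guess of 2.10 Å for N4-C7 turned out 0.14 Å too long.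

C7-Br2 is the bond that breaks. For this contact the computation shows C7-Br2 measuring 1.94 Å at the reactant end of the path and C7-Br2 at 2.44 Å at the transition state. The guess of 2.43 Å for C7-Br2 came out 0.01 Å too short. The potential approximates ωB97M-V in def2-TZVPD.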